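Two bonds have to change in `CO[C:4]([O:3][C@@H:8](c1ccc(F)cc1)[CH:6]=[CH2:5])=[CH2:7]>>CO[C:4](=[O:3])[CH2:7][CH2:5]/[CH:6]=[CH:8]/c1ccc(F)cc1`: C7-C5 forms and O3-C8 breaks. I read the left side. O3 links C4 to C8. C4 carries the methoxy group and the methylene end C7. C8 carries the fluorophenyl ring and the vinyl group, C6 and C5. Now the right side. C4-O3 rises to a double bond and C7-C4 drops to a single bond. C8-C6 rises to a double bond and C6-C5 drops to a single bond. The product is a methyl ester with an open chain.

The step drawn here, read from left to right, is a Claisen-type [3,3]-sigmatropic rearrangement of an allyl vinyl or allyl aryl ether, sulfide or amine.

I fix the structures next. The saddle point and the minima on both sides were optimised at B3LYP-D3(BJ)/def2-SVP. Every other level I use is a single point on those structures. At the saddle point the reacting atoms form a ring of six atoms, in a chair shape. Three questions stay open. How high is the barrier? What does the reaction energy come to? How far do these two numbers differ from one level to another?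

The level is B3LYP-D3(BJ)/def2-SVP in the gas phase, the energies are given in electronic energy and a barrier is counted from the reactant at its lowest located minimum, unless something else is named. I start at the level of the optimisation, where the step has a 17.5 kcal/mol barrier in electronic energy above the reactant at its lowest located minimum at B3LYP-D3(BJ)/def2-SVP in the gas phase. For the whole step I write down a reaction energy that comes to -38.7 kcal/mol in electronic energy between the reactant and the product, each at its lowest located minimum at B3LYP-D3(BJ)/def2-SVP in the gas phase.

I take the functional next, and the basis set stays as it is. The calculation now has an 18.3 kcal/mol barrier in electronic energy above the reactant at its lowest located minimum at B3LYP/def2-SVP//B3LYP-D3(BJ)/def2-SVP in the gas phase. Beside it I note a reaction energy that comes to -41.4 kcal/mol in electronic energy between the reactant and the product, each at its lowest located minimum at B3LYP/def2-SVP//B3LYP-D3(BJ)/def2-SVP in the gas phase. I check the shift: going from B3LYP-D3(BJ)/def2-SVP to B3LYP/def2-SVP//B3LYP-D3(BJ)/def2-SVP, in electronic energy in the gas phase, moves the barrier, counted from the reactant at its lowest located minimum, by 0.8 kcal/mol: the two values count as about the same.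

Now the basis set. The step here has a 15.5 kcal/mol barrier in electronic energy above the reactant at its lowest located minimum at B3LYP-D3(BJ)/6-31G(d)//B3LYP-D3(BJ)/def2-SVP in the gas phase. For the whole step I note a reaction energy that comes to -40.2 kcal/mol in electronic energy between the reactant and the product, each at its lowest located minimum at B3LYP-D3(BJ)/6-31G(d)//B3LYP-D3(BJ)/def2-SVP in the gas phase. One shift remains: going from B3LYP-D3(BJ)/def2-SVP to B3LYP-D3(BJ)/6-31G(d)//B3LYP-D3(BJ)/def2-SVP, in electronic energy in the gas phase, lowers the barrier, counted from the reactant at its lowest located minimum, by 2.0 kcal/mol.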